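`COC(=O)[C:1]1(C(=O)OC)[CH2:8][N:6]1c1c(F)c(F)c(F)c(F)c1F`

Start at C1, the ring carbon that carries two methyl ester groups, both on this one atom. Beside it in the ring stands N6, which carries a pentafluorophenyl group: a benzene ring with a fluorine on each of the five carbons that are free. The third ring atom, C8, is a plain methylene with two hydrogens and no other substituent. Written out with its labels, the step is `COC(=O)[C:1]1(C(=O)OC)[CH2:8][N:6]1c1c(F)c(F)c(F)c(F)c1F>>COC(=O)[C-:1](C(=O)OC)[N+:6](c1c(F)c(F)c(F)c(F)c1F)=[CH2:8]`. As drawn, from left to right, this step is a ring opening of an aziridine to an azomethine ylide.

The reactant is a three-membered ring of two carbons and one nitrogen. Each ester group is joined to C1 through its carbonyl carbon and ends in a methoxy group. C1 bears no hydrogen. N6 has three single bonds: to C1, to C8 and to the aryl ring. That aryl ring is joined to N6 through one carbon, and its fluorines stand on both positions beside that carbon, on the two beyond those and on the one opposite.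

One bond breaks, C1-C8, and the ring opens there. N6-C8 rises to a double bond. C1 and N6 remain joined, so the open chain runs from C1 through N6 to C8, with N6 in the middle. The product is an isomer of the reactant. In it, C8 is a methylene end doubly bonded to N6, N6 bears a formal positive charge beside its aryl ring, and C1 bears a formal negative charge between its two ester groups. The two formal charges stand on neighbouring atoms, and the molecule as a whole is neutral.

Electronic energies in the gas phase, barriers from the reactant at its lowest located minimum; both levels on geometries from B3LYP-D3(BJ)/def2-SVP. From B3LYP-D3(BJ)/def2-SVP to ωB97M-V/def2-TZVP this step's barrier goes from 33.2 kcal/mol to 40.7 kcal/mol: by +7.5 kcal/mol. In its class, 57 steps computed alike, the same change comes to +8.1 kcal/mol in the median and to between +7.3 kcal/mol and +8.3 kcal/mol in eight of ten: this step lies inside that span. In eight of ten or more of these steps the class's median, added to the barrier at B3LYP-D3(BJ)/def2-SVP, gave the barrier at ωB97M-V/def2-TZVP to within 0.8 kcal/mol: on a next step of the class computed alike allow for that much. For this step too the sum came within the allowance: 41.3 kcal/mol, 0.6 kcal/mol from its barrier at ωB97M-V/def2-TZVP.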